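In the reaction `C/[C:6](O)=[C:1](/N)[CH:4](C)[OH:3]>>C[C:6](O)([OH:3])/[C:1](N)=[CH:4]/C`, hydroxyl groups sit on C6 and C4, an amino group sits on C1, and C6 and C4 each carry a methyl group as well. This step is classed by the bonds that change in it: a carbon-oxygen bond forms, a carbon-oxygen bond breaks, a carbon-carbon single bond becomes a double bond and a carbon-carbon double bond becomes a single bond; the other members are steps that start from one molecule, taken from two public data sets and computed anew, that share this pattern. The class takes in which changing bonds share an atom and leaves out all else in a structure; in size the members go up to 10 non-hydrogen atoms. The reactant is an open chain of five carbons, methyl carbons included, with its one carbon-carbon double bond between C1 and C6. C1 stands in the middle of the three reacting carbons, bonded to C6 on one side and to the saturated carbon C4 on the other, and C4 also holds one hydrogen. The oxygen of the hydroxyl group on C4 is O3, and it is the one heteroatom with a bond that changes. C6-O3 forms and C4-O3 breaks, which shifts O3 from one end of the three-carbon unit to the other. C1-C6 drops to a single bond and C4-C1 rises to a double bond. At the saddle point the reacting atoms C6, C1, C4 and O3 form a ring of four atoms. In the product, C6 bears two hydroxyl groups, and the new double bond joins the amino-bearing C1 to C4. Both barriers are electronic energies in the gas phase, counted from the minimum at the reactant end of the path, on geometries from B3LYP-D3(BJ)/def2-SVP. Between M06-2X/def2-TZVP and ωB97M-V/def2-TZVP this step's barrier moves by -4.5 kcal/mol: from 62.2 kcal/mol to 57.7 kcal/mol. Over 302 steps of the class, computed alike, that change has a median of -3.6 kcal/mol; its middle eight tenths run from -4.7 kcal/mol to -2.9 kcal/mol: this step lies inside that span. For a next step of this class computed alike, add the class's median to its barrier at M06-2X/def2-TZVP and allow 1.1 kcal/mol either way for the barrier at ωB97M-V/def2-TZVP: eight of ten or more of the counted steps lay inside. Taken as it is, this step's barrier at M06-2X/def2-TZVP misses the one at ωB97M-V/def2-TZVP by 4.5 kcal/mol; the sum with the median, 58.6 kcal/mol, is 0.9 kcal/mol off, within the allowance. This step is one of the 302 steps counted.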